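On seeing `C[CH2:6][CH2:7][NH:9][NH:2]C(=O)O`, the forecaster thought of a fragmentation in which all the changes would occur in one event. The drawn structures give the frame. In the reactant, H2 sits on N2, which also carries the carboxylic acid group, and N2 is bonded to N9, N9 to C7, C7 to C6. In the products `[O-]/C(O)=[N:2]/[NH+:9]=[CH2:7]` and `C[CH3:6]`, the former H2 sits on C6. Between the two pictures C6-H2 forms, C7-C6 breaks and N2-H2 breaks. The reacting atoms H2, N2, N9, C7 and C6 make a ring of five at the saddle point.

The forecaster reasoned that a ring of only five atoms would be an awkward frame for handing over a hydrogen. It reasoned further that an unactivated carbon-carbon single bond should be costly to cleave. The acid group was expected to help somewhat, since the forecaster thought the lone pair left on the nitrogen could spread into the carbonyl. The charge-separated product was thought to be costly without a surrounding medium. From these points the forecaster concluded that the barrier should be high. It reasoned that the transition state would look like the product side. The hydrogen was expected to sit between its two partners, with the new bond to carbon still long and the bond to nitrogen stretched.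

Now the geometry of the saddle point. The calculation gives lengths of 1.40 Å for C6-H2 and 2.36 Å for C7-C6 and 1.30 Å for N2-H2 at the transition state. For the electronic description, the bond orders are of Wiberg's kind, in the IAO basis and the charges are IAO charges, at B3LYP-D3(BJ)/def2-SVP on the data set's geometries. The hydrogen at the saddle point has a C6-H2 bond order of 0.45 at the transition state and an N2-H2 bond order of 0.46. The carbon-carbon bond has a C7-C6 bond order of 0.39, and the calculation gives a C7-N9 bond order of 1.40 for its neighbour. On how far each bond has come: C6-H2 has made 47% of its change in bond order, N2-H2 has made 48% of its change in bond order, and C7-C6 has made 61% of its change in bond order. For the two bonds to hydrogen, at the transition state, N2-H2 and C6-H2 are about equally far along. As an average, the three forming and breaking bonds have made 52% of their change in bond order on average at the transition state, and the calculation gives a synchronicity of 0.91 at the transition state. The charges show -0.42 e on C6 at the transition state and 0.19 e on H2.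

The question of height comes next. For the energies, the level is B3LYP-D3/TZVP in the gas phase and the energies are given in electronic energy, unless something else is named; a barrier is counted from the reactant as the data set optimised it on its own. The energies are the RGD1 data set's own, at B3LYP-D3/TZVP; the set assigned the saddle point to this reaction with a trained classifier and reports no path followed from it at a DFT level; bond orders and charges are ours, at B3LYP-D3(BJ)/def2-SVP on the data set's geometries. The calculation gives a 76.9 kcal/mol barrier in electronic energy at B3LYP-D3/TZVP in the gas phase (above the reactant as the data set optimised it on its own). The two sides are separated by a reaction energy of 31.4 kcal/mol in electronic energy at B3LYP-D3/TZVP in the gas phase (between the molecules of the two sides, each as the data set optimised it on its own). For the back reaction the calculation gives a reverse barrier of 45.5 kcal/mol in electronic energy at B3LYP-D3/TZVP in the gas phase (above the separate products, each as the data set optimised it on its own).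

The verdicts can be taken item by item. On the height: the blind forecast of 58.0 kcal/mol for the barrier in electronic energy at B3LYP-D3/TZVP in the gas phase (above the reactant as the data set optimised it on its own) came out 18.9 kcal/mol too low. On the position of the saddle point: the blind forecast that the transition state would be late does not hold: the transition state is central. On the new bond to carbon: the blind forecast of 1.40 Å for C6-H2 at the transition state came out exactly right, which counts as a hit. On the bond to nitrogen: the forecast of 1.30 Å for N2-H2 came out exactly right, which counts as a hit.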